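Look at what sits on the reacting atoms in `CC(=O)[C:6](=[CH2:2])/[C:3](C)=[N:4]/O>>CC(=O)[C:6]1=[C:3](C)[N:4](O)[CH2:2]1`: an acetyl group on C6, a methyl group on C3, a hydroxyl group on N4, and two hydrogens on the methylene end C2. A class means here the same pattern of bonds that form, break or change their order, between the same elements; its members are steps of two public data sets, computed anew.

What is the reactant, then? You are looking at an oxime: C3 carries a double bond to N4, and the hydroxyl group hangs on that nitrogen. C3 is also joined by a single bond to C6, and C6 carries a double bond to C2. So read along the chain C2, C6, C3, N4, and you find two double bonds with the single bond C6-C3 between them. The acetyl group is a branch on C6, off this chain, and its carbonyl takes no part in the bond changes. The methyl group on C3 is a branch as well.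

Which bonds change? Join the two ends of the chain: C2-N4 forms. C2-C6 drops to a single bond, N4-C3 drops to a single bond, and C6-C3 rises to a double bond. Does anything leave? Nothing does, and no hydrogen moves, so reactant and product are isomers. What does the path pass through? At the saddle point the reacting atoms form a ring of four atoms.

And what is new in the product `CC(=O)[C:6]1=[C:3](C)[N:4](O)[CH2:2]1`? It holds a four-membered ring with one nitrogen in it. N4 now bears three single bonds, one of them to its hydroxyl group, and C2 is a ring methylene. The one double bond of the ring carries the acetyl group at one end and the methyl group at the other.

Counted from the minimum at the reactant end of the path: electronic energies, gas phase, geometries from B3LYP-D3(BJ)/def2-SVP throughout. At M06-2X/def2-TZVP this step's barrier is 36.0 kcal/mol, at ωB97M-V/def2-TZVP 35.0 kcal/mol: a move by -1.0 kcal/mol. Over 261 steps of the class, computed alike, that change has a median of -1.6 kcal/mol; its middle eight tenths run from -2.2 kcal/mol to -1.2 kcal/mol: this step lies over the upper end of that span. What to allow for on a next step of this class computed alike: 0.6 kcal/mol around the barrier at M06-2X/def2-TZVP with the class's median added, as in eight of ten or more of these steps. For this step the sum is 34.4 kcal/mol and the barrier at ωB97M-V/def2-TZVP 35.0 kcal/mol: 0.6 kcal/mol apart, within the allowance; the allowance is the longer of the span's two sides, so a step beyond the span's nearer end can still lie within the allowance; with nothing added the two barriers lie 1.0 kcal/mol apart; this step is itself among the 261 steps counted.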